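For `[C-:1]#[O+:5].[H]/N=[CH:4]\[NH:8]N>>[H]/N=[CH:4]\[C:1](=[O:5])[NH:8]N`, which bonds have to be made and broken, and how far does the barrier depend on the way it is calculated?

C1-C4 and N8-C1 have to form, N8-C4 has to break, and C1-O5 drops to a double bond. A carbon-carbon bond forms, a carbon-nitrogen bond forms, a carbon-nitrogen bond breaks and a carbon-oxygen triple bond becomes a double bond: this pattern the step shares with the other members of its class, steps that start from two molecules, all from a public data set, all recomputed alike. For the class it counts which bonds change and which of them share an atom, nothing else in the molecules; no member has more than 10 non-hydrogen atoms.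

Let us look at what sits on those atoms. One molecule is carbon monoxide, drawn with a formal negative charge on C1 and a formal positive charge on O5; C1 bears no other atom. The other molecule is an open chain of four heavy atoms. At one end is an imine nitrogen that bears one hydrogen and is double-bonded to C4. C4 bears one hydrogen and is singly bonded to N8, and N8 bears one hydrogen and an amino group. Both new bonds end on C1, the one carbon that carbon monoxide brings. At the saddle point, three of the four labelled atoms form a ring and the other labelled atom lies outside it. What is new in the product is a carbonyl group, C1 with O5, standing between C4 and N8, which makes N8 the nitrogen of a hydrazide.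

Gas phase, electronic energies, barriers from the separated molecules; the geometries come from B3LYP-D3(BJ)/def2-SVP. From B3LYP-D3(BJ)/def2-SVP to ωB97M-V/def2-TZVP this step's barrier goes from 63.3 kcal/mol to 73.1 kcal/mol: by +9.8 kcal/mol. Among the 68 steps of its class computed alike the median move is +8.7 kcal/mol; between +6.4 kcal/mol and +11.5 kcal/mol lie eight of ten: this step lies inside that span. What carries over to a next step computed alike is the barrier at B3LYP-D3(BJ)/def2-SVP plus the class's median, with an allowance of 2.8 kcal/mol, as an estimate of the barrier at ωB97M-V/def2-TZVP: in the class itself that held for eight of ten or more of the steps. With nothing added this step's barriers at B3LYP-D3(BJ)/def2-SVP and at ωB97M-V/def2-TZVP lie 9.8 kcal/mol apart; with the median added the sum reads 72.0 kcal/mol and misses by 1.1 kcal/mol: within the allowance. This step is one of the 68 steps counted.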